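Start with what sits on the reacting atoms, straight off the drawing: `F[C:7](=[CH2:3])[CH:9]=[O:8].C1CO[CH:6]=[CH:4]C1>>F[C:7]1=[CH:9][O:8][C@H:4]2CCCO[C@H:6]2[CH2:3]1`. The left molecule, `[CH2:3]=[C:7](F)[CH:9]=[O:8]`, is a small unsaturated aldehyde, and its four reacting atoms run C3, C7, C9, O8. C3 is a bare methylene end with two hydrogens. C7 carries the fluorine. C9 is the aldehyde carbon with its one hydrogen, and O8 is the aldehyde oxygen. The right molecule, `[CH:4]1=[CH:6]OCCC1`, is a six-membered cyclic enol ether, a dihydropyran. Its two reacting atoms are C6 and C4, each with one hydrogen. C6 is bonded directly to the ring oxygen. C4 is bonded to a ring methylene, and three methylene groups in a row link C4 round to that oxygen.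

As drawn, from left to right, this step is a hetero-Diels-Alder reaction of a heterodiene with an alkene.

Now the bonds. Two bonds form: C3-C6 joins the methylene end to the carbon on the ring oxygen, and O8-C4 joins the aldehyde oxygen to the other alkene carbon. No bond breaks as drawn. The rest is a reshuffling of double bonds. C3-C7 drops to a single bond. C9-O8 drops to a single bond. C6-C4 drops to a single bond. C7-C9 rises to a double bond. The fluorine stays on C7, which now carries the new double bond with C9 as its partner. C9 keeps its hydrogen and stays bonded to O8, now as the vinyl carbon of a new enol ether.

The product is `F[C:7]1=[CH:9][O:8][C@H:4]2CCCO[C@H:6]2[CH2:3]1`. Its new six-membered ring runs C3, C7, C9, O8, C4, C6, and this ring shares the C6-C4 bond with the old ring, which now has no double bond. C4 carries O8 and C6 carries the old ring oxygen, each keeps one hydrogen, and both are stereocentres as drawn. C3 is now a ring methylene between C6 and C7. At the saddle point the reacting atoms form a ring of six atoms, and the transition state is endo.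

At B3LYP-D3(BJ)/def2-SVP in the gas phase: electronic energies, counted from the complex of the two partners; a bond's progress is the share made of its change in Wiberg bond order between the path's two ends. This step's barrier is 28.8 kcal/mol and its reaction energy -18.7 kcal/mol. The saddle point has C3-C6 at 1.94 Å (bond order 0.52) and O8-C4 at 2.23 Å (bond order 0.29). There the two forming bonds have come 42% of their way on the mean; in its class, 165 steps computed alike, the median is 35% and eight of ten lie between 28% and 42%: this step lies at the upper edge of that span, within a point of its end. These steps split at their median reaction energy, -29.0 kcal/mol: the more downhill half has its saddle points at a median of 30%, the other half at 39%: in this class the bonds have come less far at the saddle points of the more downhill steps; this step is of the less downhill half. Its class beside two others computed alike, in the order of their median reaction energies; each gives that median and the median of how far the bonds have come at the saddle points: 67 steps of the kind an allylboration of an aldehyde: -36.4 kcal/mol, 38%; this step's own class, 165 steps: -29.0 kcal/mol, 35%; 73 steps of the kind a 1,5-shift of an acyl group between the two oxygens of an enol ester of a 1,3-dicarbonyl compound: +0.3 kcal/mol, 50%. Over the steps of this step's class the bond in C3-C6's place is the further along at the saddle point in 63 of every 100, the one in O8-C4's place in 0; in 37 the two are level or no call can be made; in this step C3-C6 is the further along. Within 7 points of the median of this step's class: there lie eight of ten or more of its steps, and so much a next step of the class has to allow for; less far the more downhill that next step is.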